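`O=C1CC[N+:1](=[CH2:7])[N-:2]1.CC(=O)OCC[C:9]#[CH:3]`

Student: How do these two molecules join up, and how high is the barrier on the way?

Tutor: The bonds to make are C7-C9 and N2-C3, and the labels stand on the atoms in the reaction as drawn: `O=C1CC[N+:1](=[CH2:7])[N-:2]1.CC(=O)OCC[C:9]#[CH:3]>>CC(=O)OCC[C:9]1=[CH:3][N:2]2C(=O)CC[N:1]2[CH2:7]1`. C7-N1 drops to a single bond. C9-C3 is drawn triple on the left and double on the right.

Let us read the structures. In the left-hand molecule, C7 is the methylene carbon doubly bonded to N1. N1 carries the formal positive charge, and N2, bonded to N1, carries the formal negative charge. That molecule, `[CH2:7]=[N+:1]1CCC(=O)[N-:2]1`, is built on a five-membered ring that also contains a carbonyl group. N2 is bonded to the carbonyl carbon of that ring. In the other molecule, `[CH:3]#[C:9]CCOC(C)=O`, C9 carries the chain with the ester group, and C3 is the terminal carbon of the triple bond. Joining C7 to C9 and N2 to C3 closes a new ring through N1. The hydrogen on C3 stays on C3, and no atom leaves. The product, `CC(=O)OCCC1=CN2C(=O)CCN2C1`, has two five-membered rings that share a nitrogen-nitrogen bond.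

The step drawn here, read from left to right, is a 1,3-dipolar cycloaddition of an azomethine imine to an alkyne.

Let us walk along the path now. Energies are given in electronic energy at B3LYP-D3(BJ)/def2-SVP in the gas phase and a barrier is counted from the complex of the two partners, unless something else is named. Alongside that, by bond order is meant the Wiberg bond order in the IAO basis. Along the path the bonds change in one stage.

How long are C7-C9 and N2-C3 at a point on the climb, and where does the energy stand there? 3% into the stretch of the path in which the bonds change, the electronic energy at B3LYP-D3(BJ)/def2-SVP in the gas phase stands at 7.7 kcal/mol above the complex of the two partners; C7-C9 is 2.69 Å long (bond order 0.06), N2-C3 is 2.53 Å long (0.06).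

Where does the transition state lie? The transition state comes at 38% of the stretch of the path in which the bonds change.

How far have the bond changes come there? Judged by how far the bond changes have come at the transition state, 31% on average (under 40% early, over 60% late), the transition state is early; the per cent of the stretch says where it lies on the way, which is another measure.

How high is the barrier? The step carries a 16.2 kcal/mol barrier in electronic energy above the complex of the two partners at B3LYP-D3(BJ)/def2-SVP in the gas phase. Beside it stands an 18.1 kcal/mol barrier in electronic energy above the complex of the two partners at ωB97M-V/def2-TZVP//B3LYP-D3(BJ)/def2-SVP in the gas phase.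

Past the transition state, what are the lengths and bond orders of C7-C9 and N2-C3, and where does the energy stand? 49% into the stretch of the path in which the bonds change, the electronic energy at B3LYP-D3(BJ)/def2-SVP in the gas phase stands at 14.0 kcal/mol above the complex of the two partners; C7-C9 is 2.02 Å long (bond order 0.53), N2-C3 is 2.10 Å long (0.44).

At 49% of that stretch the path is not yet at its end: the energy there lies 63.2 kcal/mol above the minimum at the product end of the path. The calculation finds a reaction energy that comes to -49.2 kcal/mol in electronic energy between the minima at the two ends of the path at B3LYP-D3(BJ)/def2-SVP in the gas phase.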